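In `C[C:7](=O)[N:8](C)/[C:5](C)=[N:4]/C1OCCO1>>C[C:7](=O)[N:4](C1OCCO1)/[C:5](C)=[N:8]/C`, C7-N4 has to be made and C7-N8 has to be broken. As drawn, from left to right, this step is a 1,3-shift of an acyl group between the two nitrogens of an amidine. In the reactant, `C[C:7](=O)[N:8](C)/[C:5](C)=[N:4]/C1OCCO1`, C7 is the carbonyl carbon of an acetyl group and is bonded to N8. N8 also bears a methyl group and is singly bonded to C5. C5 carries a methyl group of its own and is doubly bonded to N4. The remaining substituent, on N4, is a saturated five-membered ring of two oxygens and three carbons. It is attached through the ring carbon that lies between the two oxygens, and that carbon also holds one hydrogen. In the product, `C[C:7](=O)[N:4](C1OCCO1)/[C:5](C)=[N:8]/C`, the acetyl carbon C7 is bonded to N4, which has three single bonds: to C7, to C5 and to the ring carbon. N8-C5 rises to a double bond, and C5-N4 drops to a single bond. The product's N8 has two neighbours, C5 and the carbon of its methyl group. The barriers told here are electronic energies, all at B3LYP-D3(BJ)/def2-SVP; no structure was relaxed in a solvent model: each such model acts on the gas-phase geometries as they are; every barrier is taken from the reactant at its lowest located minimum. In the gas phase this step's barrier is 27.4 kcal/mol; in a conductor-like polarizable continuum model of toluene it is 26.8 kcal/mol; that makes a shift of -0.6 kcal/mol. Among the steps counted for the class, 86 in all, eight of ten shifts lie from -2.0 kcal/mol to -0.4 kcal/mol, around a median of -1.1 kcal/mol; this step, itself counted, lies within that span. Where a further step of this class comes in, the barrier in the conductor-like model of toluene is estimated as the one in the gas phase less 1.1 kcal/mol, in most cases within 0.9 kcal/mol, the farthest that the span runs from its median; the margin is on the shift alone, not on how true the continuum model is; at 0.9 kcal/mol the margin is over half of the median's 1.1 kcal/mol: the rule says which way the barrier shifts rather than how far. On the present step 27.4 kcal/mol less 1.1 kcal/mol comes out at 26.3 kcal/mol; the barrier computed in the conductor-like model of toluene is 26.8 kcal/mol; the two lie 0.5 kcal/mol apart, inside the margin; with nothing taken off the gap would be 0.6 kcal/mol.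

How often such an estimate holds was counted on some computed cases of the class; for further cases it may hold less often.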